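As drawn, both reactions start from the dipole `C/[N+:7]([CH2-:9])=[CH:3]/C`, with a methyl group on C3, a methyl group on N7 and a bare methylene end at C9. One partner is the alkene `CO[CH:5]=[CH2:6]`, whose C5 carries the methoxy group through its oxygen and whose C6 is a methylene end. In the other reaction the alkene is `FC(F)(F)[CH:5]=[CH2:6]`: the trifluoromethyl group stands on C5 in place of the methoxy group, and nothing else in the two reactions differs. The methoxy member is drawn as `C/[N+:7]([CH2-:9])=[CH:3]/C.CO[CH:5]=[CH2:6]>>CO[C@H:5]1[C@H:3](C)[N:7](C)[CH2:9][CH2:6]1`. C3-C5 and C9-C6 form, and a ring of five atoms closes through C3, N7, C9, C6 and C5. The varied group sits directly on C5, an atom that gains a bond.

What does this one exchange do to the barrier? At the transition state, how far has each new bond come, and does the new bond at C5 keep pace with the one at C6? How do the charges on the four carbons compare between the members?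

Turning to the energies, energies are given in electronic energy at ωB97M-V/def2-TZVP//B3LYP-D3(BJ)/def2-SVP in the gas phase and a barrier is counted from the separated molecules, unless something else is named. For the barrier, from the trifluoromethyl member to the methoxy member the barrier in electronic energy above the separated molecules at ωB97M-V/def2-TZVP//B3LYP-D3(BJ)/def2-SVP in the gas phase goes up by 9.6 kcal/mol, from -5.0 kcal/mol to 4.6 kcal/mol.

Now the two transition states, one member beside the other. By bond order is meant the Wiberg bond order in the IAO basis, by charge the IAO charge, at B3LYP-D3(BJ)/def2-SVP. On the path as a whole, the transition state is early in both members. The group stands on C5. The bond to ask about is C3-C5, beside its partner C9-C6: which of the two has come further in each member? In the calculation, at the transition state of the methoxy member, C9-C6 and C3-C5 are about equally far along, and at the transition state of the trifluoromethyl member, C9-C6 and C3-C5 are about equally far along. The evenness of the two bond changes carries a number of its own: the synchronicity at the transition state of the trifluoromethyl member, 0.87, is smaller than that at the transition state of the methoxy member, 0.97.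

The atom that carries the group is the natural place to start with the charges: the charge on C5 at the transition state of the trifluoromethyl member, -0.25 e, is more negative than that at the transition state of the methoxy member, 0.02 e. Its partner in the new bond shows a difference as well: the charge on C3 at the transition state of the trifluoromethyl member, -0.11 e, is more positive than that at the transition state of the methoxy member, -0.15 e. Across the other new bond, the charge on C6 at the transition state of the methoxy member, -0.37 e, is more negative than that at the transition state of the trifluoromethyl member, -0.29 e, and the charge on C9 at the transition state of the methoxy member, -0.28 e, is more positive than that at the transition state of the trifluoromethyl member, -0.32 e.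

The step ends at the closed ring, and the reaction energy in electronic energy between the separate, relaxed molecules of the two sides at ωB97M-V/def2-TZVP//B3LYP-D3(BJ)/def2-SVP in the gas phase for the trifluoromethyl member, -76.5 kcal/mol, is lower than that for the methoxy member, -68.4 kcal/mol.

One quantity remains at the transition state, the progress of the two forming bonds: the mean share of their change in bond order that the two forming bonds have made at the transition state of the trifluoromethyl member, 17%, is smaller than that at the transition state of the methoxy member, 27%. Does this share go along with the barrier in the pair?

In this pair the lower barrier in electronic energy above the separated molecules at ωB97M-V/def2-TZVP//B3LYP-D3(BJ)/def2-SVP in the gas phase goes with the smaller mean share of their change in bond order that the two forming bonds have made at the transition state.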